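Read from the drawing, the groups at the reacting atoms come into view here: `c1cc([C:3]2=[CH:11][CH:6]=[CH:7][CH2:10][CH2:12]2)ccn1.[CH:1]#[CH:8]>>c1cc(-[c:3]2[cH:12][cH:10][cH:7][cH:6][cH:11]2)ccn1.[CH2:1]=[CH2:8]`. The step drawn here, read from left to right, is a transfer of two hydrogens from a cyclohexadiene to an alkyne, drawn as one step. The hydrogens that move sit on C10 and C12, the two neighbouring ring methylene carbons of the cyclohexadiene. C12 stands next to C3, and C3 carries the pyridine ring, joined through the pyridine carbon opposite its nitrogen. C10 stands next to C7, a ring carbon that bears one hydrogen and no other group. The ring holds its two double bonds at C3-C11 and C6-C7. The partner is acetylene, with C1 and C8 joined by a triple bond and one hydrogen on each carbon. Two bonds break, H10-C10 and C12-H12. Two bonds form, H10-C1 and H12-C8, which places H10 on C1 and the former H12 on C8. New in the product is a benzene ring in place of the diene ring, with one hydrogen on each of C10 and C12, and ethylene, with a double bond between C1 and C8 and two hydrogens on each. Barriers from the separated molecules, in electronic energy, in the gas phase, on geometries optimised at B3LYP-D3(BJ)/def2-SVP. This step's barrier is 32.4 kcal/mol at M06-2X/def2-TZVP and 32.9 kcal/mol at ωB97M-V/def2-TZVP: it moves by +0.5 kcal/mol. In its class 46 steps are computed alike, median move 0.0 kcal/mol; the middle eight tenths reach from -0.4 kcal/mol to +0.6 kcal/mol: this step lies inside that span. Little comes from the class's median move, 0.0 kcal/mol, so look to the allowance; on a next step computed alike the M06-2X/def2-TZVP barrier and the class's median together estimate the barrier that ωB97M-V/def2-TZVP would give, allowance 0.6 kcal/mol: in the class itself that held for eight of ten or more of the steps. Left as they are, this step's two barriers are 0.5 kcal/mol apart; once the median is added the distance is 0.5 kcal/mol (the sum: 32.4 kcal/mol): within the allowance. This step is not among the 46 steps counted.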